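The bonds to be made and broken are read from the reaction as drawn, `CC(C)(C)[CH:6]=[N+:9]=[N-:5].CO[C:2]#[CH:4]>>CO[C:2]1=[CH:4][C@H:6](C(C)(C)C)[N:9]=[N:5]1`. As drawn, from left to right, this step is a 1,3-dipolar cycloaddition of a diazo compound to an alkyne. The left side holds two molecules. The diazo compound `CC(C)(C)[CH:6]=[N+:9]=[N-:5]` carries a tert-butyl group and one hydrogen on C6, which is doubly bonded to N9; N9 bears the formal positive charge and the terminal N5 the formal negative one. The alkyne `CO[C:2]#[CH:4]` is methoxyacetylene: the methoxy group stands on C2, and C4 is the terminal carbon with one hydrogen. The right side holds one molecule, `CO[C:2]1=[CH:4][C@H:6](C(C)(C)C)[N:9]=[N:5]1`, a ring of five atoms in the order C2, C4, C6, N9, N5. Two bonds are new in it: C6-C4 joins the substituted carbon of the diazo compound to the hydrogen-bearing end of the alkyne, and N5-C2 joins the terminal nitrogen to the methoxy-bearing end. No bond is lost outright. C6-N9 drops to a single bond. C4-C2, a triple bond on the left, is a double bond on the right. The formal charges on N9 and N5 are gone from the drawing of the product. In the product C6 is a stereocentre, drawn as one enantiomer. A reaction energy here is the product side's energy less the reactant side's, taken between the separate, relaxed molecules of the two sides; geometries, harmonic frequencies and energies are all computed at B3LYP-D3(BJ)/def2-SVP in the gas phase; throughout this class two molecules become one. A correction of +4.9 kcal/mol leads from this step's reaction energy of -66.6 kcal/mol in electronic energy to -61.7 kcal/mol with zero-point energy. Zero-point energy is what vibrations hold even at absolute zero; where two molecules join, part of their translation and rotation turns into new vibrations, which add to the product side's zero-point energy. Taking every class together, over 22,029 computed steps in which two molecules become one, none larger than 28 non-hydrogen atoms, around a median of +4.5 kcal/mol, four in five of the corrections lie from +3.4 kcal/mol to +5.6 kcal/mol; so a step of no known class is estimated by its electronic reaction energy plus 4.5 kcal/mol, with 1.1 kcal/mol as the margin. That margin comes from the classes counted, most of them cycloadditions, and holds less often outside them. Narrowed to this class (479 counted steps) the median correction is +4.5 kcal/mol and four in five fall between +3.7 kcal/mol and +5.4 kcal/mol; the step told here stands inside that range. For a further step of the class: add 4.5 kcal/mol to its electronic reaction energy to obtain the one with zero-point energy; margin 0.9 kcal/mol (how far that range reaches from its median); both margins are on the correction between the two kinds of energy, neither on the level's own error. For this step the coarser estimate is -62.1 kcal/mol, the computed value -61.7 kcal/mol: 0.4 kcal/mol away, inside the coarser rule's margin of 1.1 kcal/mol. The class's rule, worked likewise: -66.6 kcal/mol plus 4.5 kcal/mol gives -62.1 kcal/mol, 0.4 kcal/mol from the computed -61.7 kcal/mol, inside the class's margin of 0.9 kcal/mol; of the two rules neither lands nearer.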